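How high is the barrier for this step, and what does its transition state look like?

Let us start with what the forecaster could see: the structures, the bonds that change, the level and the medium, but it could see no number from the calculation. You can stand in the same place, with this drawing in front of you: `C1CC[CH2:9][C@:8]([OH:2])([O-:3])[C:1](=[O:6])C1>>C1CC[CH2:9][C@@:1]([O-:6])([C:8]([OH:2])=[O:3])C1`.

As drawn, from left to right, this step is a 1,2-shift of a carbon group in the hydroxide adduct of an aliphatic 1,2-diketone, the migration step of the benzilic acid rearrangement.

Read the left side slowly. C8 carries the hydroxyl oxygen O2 and the negatively charged oxygen O3, and it is bonded to C9 and to C1. C1 is a carbonyl carbon, double-bonded to O6. Now read the right side. C9 is bonded to C1, the negative charge sits on O6, and C8 stands outside the ring as the carbon of a carboxylic acid. The reactant has a seven-membered ring, and the product has a six-membered ring. From the drawing, then, C9-C1 forms and C8-C9 breaks, while O3-C8 rises to a double bond and C1-O6 drops to a single bond.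

Now follow the forecaster's thinking. The forecaster reasoned that the oxide on C8 would push electron density into the skeleton and expel C9 toward C1. It reasoned that O6 would take up the negative charge. The forecaster thought that this push and this acceptor would keep the barrier from being high. It argued that a plain methylene group would lack a pi system to support the bridged arrangement, and it reasoned that this would keep the barrier from being low. It also thought that the continuum would stabilise the spread charge of the transition state somewhat less than the localized charge of the reactant. That should add a little to the barrier. The forecaster judged the height by weighing these effects against each other.

For the geometry, the forecaster pictured C9 bridging C8 and C1 roughly symmetrically. It expected the forming bond to be somewhat longer than the breaking one, since the migrating carbon would arrive from the side of the carbonyl. The forecaster reasoned that breaking and forming would proceed together, and it expected the transition state to lie near the middle of the path.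

Now we can turn to the calculation, one item at a time. For everything that comes next, energies are given in free energy (harmonic, 1 M) at ωB97M-V/def2-TZVP//B3LYP-D3(BJ)/ma-def2-SVP (with p functions on hydrogen) in a conductor-like polarizable continuum model of water, unless something else is named, and a barrier is counted from the reactant at its lowest located minimum; the geometries were optimised in that medium too. The climb from the reactant comes out as a barrier in free energy (harmonic, 1 M) above the reactant at its lowest located minimum at ωB97M-V/def2-TZVP//B3LYP-D3(BJ)/ma-def2-SVP (with p functions on hydrogen) in a conductor-like polarizable continuum model of water that comes to 25.1 kcal/mol. The blind forecast of 18.0 kcal/mol for the barrier in free energy (harmonic, 1 M) above the reactant at its lowest located minimum at ωB97M-V/def2-TZVP//B3LYP-D3(BJ)/ma-def2-SVP (with p functions on hydrogen) in a conductor-like polarizable continuum model of water was 7.1 kcal/mol too low. Across the whole step, the calculation arrives at a -6.4 kcal/mol reaction energy in free energy (harmonic, 1 M) between the separate, relaxed molecules of the two sides at ωB97M-V/def2-TZVP//B3LYP-D3(BJ)/ma-def2-SVP (with p functions on hydrogen) in a conductor-like polarizable continuum model of water.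

Next, look at the bond that is breaking. The path begins with C8-C9 at 1.57 Å at the reactant end of the path and passes through C8-C9 at 2.09 Å at the transition state. The forecast of 1.95 Å for C8-C9 was 0.14 Å too short, which counts as a hit.

The forming bond is the other half of the picture. The optimised structure has C9-C1 at 2.25 Å, and the path ends with C9-C1 at 1.58 Å at the product end of the path. The blind forecast of 2.05 Å for C9-C1 at the transition state was 0.20 Å too short.

What about the electrons? Here, by bond order is meant the Wiberg bond order in the IAO basis, by charge the IAO charge, at B3LYP-D3(BJ)/ma-def2-SVP (with p functions on hydrogen). The migrating carbon starts as C9 with a charge of -0.28 e at the reactant end of the path and appears as C9 with a charge of -0.36 e at the transition state. Its new partner starts as C1 with a charge of 0.35 e at the reactant end of the path and appears as C1 with a charge of 0.30 e at the transition state.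

Finally, ask how far each bond has come. The two bonds that carry the step show a bond order of 0.28 for C9-C1 and a bond order of 0.40 for C8-C9. Around the two oxygens of interest, the same structure has a bond order of 1.43 for O3-C8 and a bond order of 1.51 for C1-O6. C9-C1 has covered 30% of the way to its product bond order, and C8-C9 has covered 58% of the way to its product bond order. C8-C9 is further along than C9-C1 at the transition state. Along the path the bonds change in one stage. On average the two forming and breaking bonds stand at 44% of their change in bond order at the transition state, and the same point has a synchronicity of 0.67 at the transition state. The blind forecast that the transition state would be central holds: this is a central transition state.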